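Here is today's step: `CO/[CH:4]=[CH:2]/[CH:3]=[CH2:6].CO/[CH:5]=[CH:7]/C=O>>CO[C@@H:4]1[CH:2]=[CH:3][CH2:6][C@@H:5](OC)[C@@H:7]1C=O`. Two bonds have to be made. C6-C5 forms from the methylene end C6 to C5, a carbon that carries a methoxy group. C4-C7 forms from C4, which carries the other methoxy group, to C7, which carries the formyl group. C2-C4, C6-C3 and C5-C7 each drop to a single bond, and C3-C2 rises to a double bond. As drawn, from left to right, this step is a Diels-Alder reaction. The product ring has six atoms: C4, C2, C3, C6, C5 and C7. The transition state on this path is endo, with the formyl group as the reference group.

Three questions are open. How high is the climb to the saddle point? From which zero do you count it? And how far does the number move when only the level changes on the same geometries?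

Take note of the convention: the setting, unless another is named: electronic energy, ωB97M-V/def2-TZVP//B3LYP-D3(BJ)/def2-SVP, the gas phase, with a barrier measured from the separated molecules. What does the climb come to? The calculation finds a 22.2 kcal/mol barrier above the separated molecules, in electronic energy at ωB97M-V/def2-TZVP//B3LYP-D3(BJ)/def2-SVP in the gas phase.

Now the zero. The two partners also form a complex, and you meet it as the minimum at the reactant end of the path. Take that minimum as your zero and you have a 21.9 kcal/mol barrier above the complex of the two partners, in electronic energy at ωB97M-V/def2-TZVP//B3LYP-D3(BJ)/def2-SVP in the gas phase. And how far apart do the two zeros lie at the level of the geometries themselves? Counted from the complex of the two partners the barrier in electronic energy at B3LYP-D3(BJ)/def2-SVP in the gas phase is 2.1 kcal/mol higher than counted from the separated molecules. Keep basis-set superposition in mind: with a double-zeta basis, partners that sit close use each other's basis functions, so the complex and the saddle point both come out a few kcal/mol too low relative to the separated molecules.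

Now to the third question, the level of theory. Level after level on the same structures (the saddle point and the minima on both sides, from B3LYP-D3(BJ)/def2-SVP), the barrier in electronic energy above the separated molecules in the gas phase reads 15.6 kcal/mol at B3LYP-D3(BJ)/def2-SVP, 19.7 kcal/mol at M06-2X/6-311+G(d,p), 23.0 kcal/mol at ωB97X-D/def2-TZVP and 22.2 kcal/mol at ωB97M-V/def2-TZVP. What does a new level do to the number? Set against B3LYP-D3(BJ)/def2-SVP, M06-2X/6-311+G(d,p)//B3LYP-D3(BJ)/def2-SVP raises the barrier, counted from the separated molecules, by 4.1 kcal/mol; both barriers are in electronic energy in the gas phase. And the next one? Set against B3LYP-D3(BJ)/def2-SVP, ωB97X-D/def2-TZVP//B3LYP-D3(BJ)/def2-SVP raises the barrier, counted from the separated molecules, by 7.4 kcal/mol; both barriers are in electronic energy in the gas phase.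

Where does the step lead? The path has a -15.7 kcal/mol reaction energy between the minima at the two ends of the path, in electronic energy at B3LYP-D3(BJ)/def2-SVP in the gas phase. The step ends on a -21.7 kcal/mol reaction energy between the minima at the two ends of the path, in electronic energy at ωB97M-V/def2-TZVP//B3LYP-D3(BJ)/def2-SVP in the gas phase.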